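`C[C:9]#[C:5]C.Fc1c(F)c(F)c([S:2][OH:6])c(F)c1F>>C/[CH:9]=[C:5](\C)[S@:2](c1c(F)c(F)c(F)c(F)c1F)=[O:6]`

`C[C:9]#[C:5]C.COc1cccc([S:2][OH:6])c1>>COc1cccc([S@:2](/[C:5](C)=[CH:9]/C)=[O:6])c1`

Each of the two reactions drawn here, read from left to right, is a syn addition of a sulfenic acid to an alkyne over five centres, giving the vinyl sulfoxide.

Same in both reactions: the alkyne `C[C:9]#[C:5]C`, a chain of four carbons with the triple bond C9-C5 in the middle and a methyl group on each of C9 and C5. Same as well is the working end of the sulfenic acid: S2 carries O6, and O6 carries H6. A phenyl ring is bonded directly to S2 on the other side.

The bond changes are shared by the two members. C9-H6 forms, C5-S2 forms, and O6-H6 breaks. C9-C5 drops to a double bond. S2 keeps its oxygen, and the sulfur-oxygen link is drawn as a double bond on the product side.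

The one group that is changed is the ring substituent pattern on S2. In the pentafluorophenyl member, every ring carbon other than the one bonded to S2 bears a fluorine. In the 3-methoxyphenyl member, a single methoxy group stands meta to the ring carbon bonded to S2, and the remaining ring positions carry hydrogen. So the varied group is attached to S2, an atom that takes on a new bond, while the fluorines and the methoxy group stand further off, out on the ring. The bonds that change all lie outside the ring.

Each product is a vinyl sulfoxide. C5 bears a methyl group and S2, C9 bears a methyl group and the former H6, and S2 bears O6 and the ring of its member.

A barrier means, for both members, the height above the separated molecules; which barrier is the lower is said only for gaps over 1.0 kcal/mol; the numbers compared are barriers at B3LYP-D3(BJ)/def2-SVP in the gas phase; the geometries come from B3LYP-D3(BJ)/def2-SVP for both kinds of energy, the harmonic frequencies from the same level; a zero-point-corrected energy holds the electronic energy and the zero-point energy of the harmonic vibrations.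

The pentafluorophenyl member comes to a barrier of 12.9 kcal/mol in electronic energy, the 3-methoxyphenyl member to one of 9.5 kcal/mol, a gap of 3.4 kcal/mol with the 3-methoxyphenyl member as the lower.

The barriers in the zero-point-corrected energy are 11.2 kcal/mol for the pentafluorophenyl member and 8.0 kcal/mol for the 3-methoxyphenyl member, a gap of 3.2 kcal/mol with the 3-methoxyphenyl member as the lower.

With the change of the kind of energy the pentafluorophenyl member's barrier moves by -1.7 kcal/mol and the 3-methoxyphenyl member's by -1.5 kcal/mol; with its sign, as the 3-methoxyphenyl member's barrier less the pentafluorophenyl member's, the gap reads -3.4 kcal/mol and then -3.2 kcal/mol: a move of 0.2 kcal/mol.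

Among 208 counted pairs that 166 reactions of the class form, by size, the median move is 1.3 kcal/mol for a barrier and 0.2 kcal/mol for a gap, and eight gaps of ten move by 0.4 kcal/mol or less; counted over the 96 pairs whose gap is called in electronic energy: the same order in the zero-point-corrected energy in 91, the other order in none, too close to call in 5; the count takes in this pair too.

As for a further pair of this class, the gap in electronic energy carries over to the zero-point-corrected energy as it is, within 0.4 kcal/mol in eight cases of ten; against a gap's 0.2 kcal/mol, a barrier's own median move is 1.3 kcal/mol: twice as much or more; the 0.4 kcal/mol comes from the spread of the gaps' moves and says nothing of the error of the harmonic treatment.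

Worked on this pair: a move of 0.2 kcal/mol, within the allowance of 0.4 kcal/mol; the order of the two holds, with the 3-methoxyphenyl member the lower in electronic energy as in the zero-point-corrected energy.

How often such an estimate holds was counted on some computed cases of the class; for further cases it may hold less often.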